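Which groups sit on or next to the reacting atoms? The drawing settles that much, and it is the one thing here that asks for no trust in a calculation. The reaction as drawn is `O=C[C:3]1=[C:4](c2ccccc2)[CH2:2][O:5][C:1](=O)[CH2:9]1>>O=C[C:3]([C:4](c1ccccc1)=[CH2:2])=[CH2:9].O=[C:1]=[O:5]`. The reactant has a six-membered ring made of C3, C4, C2, O5, C1 and C9. C3 carries a formyl group and C4 carries a phenyl group, and these two atoms share the ring's double bond. C2 is a methylene that joins C4 to the ring oxygen O5. C1 is the ester carbonyl carbon, bonded to O5, and C9 is a second methylene that joins C1 to C3.

The step drawn here, read from left to right, is a retro-hetero-Diels-Alder loss of carbon dioxide from a 3,6-dihydro-2-pyranone to a diene.

What must change can also be read off. Two bonds break, C2-O5 and C9-C1. C1 leaves with O5 and its carbonyl oxygen as carbon dioxide, and O5-C1 rises to a double bond. The four carbons C2, C4, C3 and C9 stay joined as a chain. C9-C3 rises to a double bond, C4-C2 rises to a double bond, and C3-C4 drops to a single bond. The formyl group stays on C3 and the phenyl group stays on C4.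

The drawing stops there. It gives no height, no sequence and no place for the transition state, so what would one expect from the structures alone? The forecaster reasoned that the barrier would have to pay for two partly broken bonds with no new sigma bond forming in return. It reasoned from that to a figure for the height. The forecaster expected one concerted stage for the whole path. The forecaster argued that C2-O5 should lengthen first and lead the motion. It reasoned, mistakenly, that positive character across C2 and C4 would develop as that bond stretched, and that the phenyl group on C4 would stabilize it; such an allylic charge is shared by C2 and C3, and a phenyl group on the middle carbon, C4, cannot delocalize it. The forecaster thought that C9-C1 would be stiffer and less polarizable as a carbon-carbon bond, so it should follow in the same stage. The forecaster reasoned that the stability of carbon dioxide should put the transition state near the middle of the path.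

Each of these ideas can be tested, one at a time, but only once the terms are fixed. Before any height is trusted, its convention has to be stated: the level is B3LYP-D3(BJ)/def2-SVP in the gas phase and the energies are given in electronic energy, unless something else is named; a barrier is counted from the minimum at the reactant end of the path. One more definition is needed before any bond is judged: the bond orders are of Wiberg's kind, in the IAO basis.

Now walk the path from the reactant end. On the climb, the things to look at are the two bonds that break. 24% into the stretch of the path in which the bonds change, the electronic energy at B3LYP-D3(BJ)/def2-SVP in the gas phase stands at 31.0 kcal/mol above the minimum at the reactant end of the path; C9-C1 is 1.56 Å long (bond order 0.90), C2-O5 is 1.88 Å long (0.71).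

Where along this stretch does the saddle point stand? The transition state lies at 54% of the stretch of the path in which the bonds change. A sceptic wants to see the two bonds themselves at that spot. 54% into the stretch of the path in which the bonds change, the electronic energy at B3LYP-D3(BJ)/def2-SVP in the gas phase stands at 45.0 kcal/mol above the minimum at the reactant end of the path; C9-C1 is 1.79 Å long (bond order 0.59), C2-O5 is 2.19 Å long (0.28).

How high is that saddle point? It stands at a barrier of 45.0 kcal/mol in electronic energy above the minimum at the reactant end of the path at B3LYP-D3(BJ)/def2-SVP in the gas phase. The same geometry carries a barrier of 50.8 kcal/mol in electronic energy above the minimum at the reactant end of the path at ωB97M-V/def2-TZVP//B3LYP-D3(BJ)/def2-SVP in the gas phase. The blind forecast of 38.0 kcal/mol for the barrier in electronic energy above the minimum at the reactant end of the path at B3LYP-D3(BJ)/def2-SVP in the gas phase came out 7.0 kcal/mol too low.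

As for position, the blind forecast that the transition state would be central holds: judged by how far the bond changes have come, the transition state is central.

Do the two bonds change together, or one after the other? A single snapshot can mislead, so ask for the marks along the whole stretch. C2-O5 reaches half of its change at 43% of the stretch of the path in which the bonds change, and C9-C1 reaches half of its change at 60% of that stretch. The sequence: the blind forecast that C2-O5 would change before C9-C1 along the path holds: along the path C9-C1 lags behind C2-O5.

And the number of stages? The forecast that the path would run in one stage holds: along the path the bonds change in one stage.

What remains of the two breaking bonds on the descent, at the last point of the stretch that is worth asking about? 96% into the stretch of the path in which the bonds change, the electronic energy at B3LYP-D3(BJ)/def2-SVP in the gas phase stands at 24.3 kcal/mol above the minimum at the reactant end of the path; C9-C1 is 2.31 Å long (bond order 0.09), C2-O5 is 2.45 Å long (0.03).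

At 96% of that stretch the path is not yet at its end: the energy there lies 24.1 kcal/mol above the minimum at the product end of the path. The calculation gives a reaction energy of 0.2 kcal/mol in electronic energy between the minima at the two ends of the path at B3LYP-D3(BJ)/def2-SVP in the gas phase.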